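The job in `C[C:2](=[O:8])[C:10](C1CCC1)=[C:4]=[O:1].C[C:9]#[C:5]C>>C[c:2]1[o:8][c:9](C)[c:5](C)[c:4](=[O:1])[c:10]1C1CCC1` comes down to two new bonds, O8-C9 and C4-C5, and the drawing has no bond broken outright. The rest of the work is rearranging the bonds around them. In `C[C:2](=[O:8])[C:10](=[C:4]=[O:1])C1CCC1`, O8 is the carbonyl oxygen on C2, and C2 also carries a methyl group. C10 carries the cyclobutyl group, and C4 is joined to C10 and to O1 by double bonds. C9 and C5 are the two ends of the triple bond in `C[C:9]#[C:5]C`, each with its methyl group. Once O8 has bonded to C9 and C4 to C5, the ring of `C[c:9]1[o:8][c:2](C)[c:10](C2CCC2)[c:4](=[O:1])[c:5]1C` is closed: C2, O8, C9, C5, C4 and C10, six atoms as drawn. O8-C2 drops to a single bond, C10-C4 drops to a single bond, and C2-C10 rises to a double bond. C9-C5 ends up as a double bond in the new ring, and C4 ends up as the ketone carbon.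

As drawn, from left to right, this step is a [4+2] cycloaddition of an alpha-oxoketene with an alkyne to a 4H-pyran-4-one.

For anyone planning this ring closure, two questions are open. How high is the hump between the partners and the ring? And how much does that number depend on the level behind it?

The saddle point and the minima on both sides were optimised at B3LYP-D3(BJ)/def2-SVP in the gas phase, and every other level here is a single point on those structures. What follows is electronic energy at B3LYP-D3(BJ)/def2-SVP in the gas phase wherever nothing else is named, with each barrier counted from the complex of the two partners. For the ring closure, the calculation arrives at a barrier of 21.7 kcal/mol in electronic energy above the complex of the two partners at B3LYP-D3(BJ)/def2-SVP in the gas phase.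

Taking the names in turn, the same saddle point carries a barrier of 21.1 kcal/mol in electronic energy above the complex of the two partners at B3LYP/6-31G(d)//B3LYP-D3(BJ)/def2-SVP in the gas phase. The next entry is a barrier of 28.5 kcal/mol in electronic energy above the complex of the two partners at M06-2X/def2-TZVP//B3LYP-D3(BJ)/def2-SVP in the gas phase. The third entry brings a barrier of 29.0 kcal/mol in electronic energy above the complex of the two partners at ωB97X-D/def2-TZVP//B3LYP-D3(BJ)/def2-SVP in the gas phase.

How much energy comes out once the ring is closed? The starting figure for the step is a reaction energy of -56.4 kcal/mol in electronic energy between the minima at the two ends of the path at B3LYP-D3(BJ)/def2-SVP in the gas phase. The three other levels, in the same order, begin with a reaction energy of -55.5 kcal/mol in electronic energy between the minima at the two ends of the path at B3LYP/6-31G(d)//B3LYP-D3(BJ)/def2-SVP in the gas phase. Beside it stands a reaction energy of -51.2 kcal/mol in electronic energy between the minima at the two ends of the path at M06-2X/def2-TZVP//B3LYP-D3(BJ)/def2-SVP in the gas phase. The set closes with a reaction energy of -50.8 kcal/mol in electronic energy between the minima at the two ends of the path at ωB97X-D/def2-TZVP//B3LYP-D3(BJ)/def2-SVP in the gas phase.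

Now back to the barrier, and to the gap between each level and the level of the geometry. A chemist reading such a number in a paper wants that gap in plain figures, so the three levels come once again in the same order. For the first of them, going from B3LYP-D3(BJ)/def2-SVP to B3LYP/6-31G(d)//B3LYP-D3(BJ)/def2-SVP, in electronic energy in the gas phase, moves the barrier, counted from the complex of the two partners, by 0.6 kcal/mol, which counts as about the same. For the second, going from B3LYP-D3(BJ)/def2-SVP to M06-2X/def2-TZVP//B3LYP-D3(BJ)/def2-SVP, in electronic energy in the gas phase, raises the barrier, counted from the complex of the two partners, by 6.7 kcal/mol. And for the third, going from B3LYP-D3(BJ)/def2-SVP to ωB97X-D/def2-TZVP//B3LYP-D3(BJ)/def2-SVP, in electronic energy in the gas phase, raises the barrier, counted from the complex of the two partners, by 7.3 kcal/mol.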